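`C1CC1[N+:1](=[CH2:2])[O-:4].C[C:3](C)=[CH:7]C(F)(F)F`

What does replacing the trifluoromethyl group on C7 by a cyanomethyl group do to the barrier of this nitrone cycloaddition? The reaction as drawn for the trifluoromethyl member is `C1CC1[N+:1](=[CH2:2])[O-:4].C[C:3](C)=[CH:7]C(F)(F)F>>C[C:3]1(C)[CH2:2][N:1](C2CC2)[O:4][C@H:7]1C(F)(F)F`, and the cyanomethyl member uses the alkene `C[C:3](C)=[CH:7]CC#N` instead. The nitrone `[CH2:2]=[N+:1]([O-:4])C1CC1` carries a cyclopropyl group on N1, and it reacts through C2 and O4. On the alkene, C3 bears two methyl groups, while C7 bears one hydrogen and the group that varies. That group therefore sits directly on an atom that forms a new bond. Two bonds form, C2-C3 and O4-C7, and the product has a five-membered ring made of N1, C2, C3, C7 and O4. In the trifluoromethyl member, the carbon of the group stands directly on C7. In the cyanomethyl member, a methylene carbon stands between C7 and the cyano group.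

The forecaster reasoned that the three fluorines would pull strongly by induction on the alkene pi bond. It reasoned that this pull would make C3 the electron-poor end, matched to the nitrone carbon C2, but that polarity match is probably mistaken, since the nucleophilic end of a nitrone is the oxygen. The forecaster expected the cyano group to have a weaker effect across its methylene carbon. The forecaster concluded that the trifluoromethyl member would have the lower barrier. The forecaster guessed a size for the gap as well.

Unless something else is named, an energy here is an electronic energy at ωB97M-V/def2-TZVP on geometries from B3LYP-D3(BJ)/def2-SVP in the gas phase and a barrier is counted from the separated molecules. On the two barriers, the blind forecast that the trifluoromethyl member would have the lower barrier does not hold: the barrier in electronic energy above the separated molecules at ωB97M-V/def2-TZVP//B3LYP-D3(BJ)/def2-SVP in the gas phase for the trifluoromethyl member, 15.0 kcal/mol, is higher than that for the cyanomethyl member, 13.3 kcal/mol. The blind forecast of 2.0 kcal/mol for the gap by which the trifluoromethyl member would lie below the other, both barriers taken in electronic energy above the separated molecules at ωB97M-V/def2-TZVP//B3LYP-D3(BJ)/def2-SVP in the gas phase, came out 3.7 kcal/mol too large. Counted member against member, the barrier in electronic energy above the separated molecules at ωB97M-V/def2-TZVP//B3LYP-D3(BJ)/def2-SVP in the gas phase of the cyanomethyl member lies 1.7 kcal/mol below that of the trifluoromethyl member.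

Now the two transition states. The varied group sits on C7, and the bond to ask about there is O4-C7. By bond order is meant the Wiberg bond order in the IAO basis, at B3LYP-D3(BJ)/def2-SVP. The two members are about the same in the O4-C7 distance, the share of its change in bond order that C2-C3 has made and the share of its change in bond order that O4-C7 has made, all at the transition state. The bond at C3 comes next: C2-C3 at the transition state of the trifluoromethyl member, 2.05 Å, is shorter than that bond at the transition state of the cyanomethyl member, 2.10 Å. As for the place of the saddle point along the path, the transition state is central in both members.

Where does the step end? The reaction energy in electronic energy between the separate, relaxed molecules of the two sides at ωB97M-V/def2-TZVP//B3LYP-D3(BJ)/def2-SVP in the gas phase for the trifluoromethyl member, -33.1 kcal/mol, is higher than that for the cyanomethyl member, -36.0 kcal/mol. Finally, the barrier in electronic energy above the separated molecules at B3LYP-D3(BJ)/def2-SVP in the gas phase for the cyanomethyl member, 7.9 kcal/mol, is lower than that for the trifluoromethyl member, 9.0 kcal/mol.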